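Exam question: in the step `CC[C:1]#[N+:3][CH-:5]/[C:7](C(F)(F)F)=[N:4]/C>>CC[c:1]1[n:3][cH:5][c:7](C(F)(F)F)[n:4]1C`, which bonds change between the two sides, and how large is the correction between the two reaction energies of this step?

On the left side, the ethyl group sits on C1, the methyl group on N4 and the trifluoromethyl group on C7, the carbon next to N4, while C5 carries one hydrogen. The step drawn here, read from left to right, is a ring closure of a C-imidoyl nitrile ylide to an imidazole.

The reactant `CC[C:1]#[N+:3][CH-:5]/[C:7](=[N:4]/C)C(F)(F)F` is an open chain with no ring, and its backbone of five atoms runs C1, N3, C5, C7, N4. It bears a formal plus charge on N3 and a formal minus charge on C5, two neighbouring atoms, and is neutral overall. C1 and N3 share a triple bond, and C7 and N4 share a double bond. The product `CCc1ncc(C(F)(F)F)n1C` contains a five-membered ring and has no formal charge on any atom.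

One bond is new: C1-N4 forms, joining the two ends of the chain and closing the ring. No pair of atoms bonded on the left is parted on the right. C1-N3, a triple bond on the left, is a double bond on the right. C7-N4 drops to a single bond. C5-C7 rises to a double bond. In the ring, N4 with its methyl group stands between C1, which bears the ethyl group, and C7, which bears the trifluoromethyl group.

A single level serves throughout, B3LYP-D3(BJ)/def2-SVP in the gas phase, for geometries and harmonic frequencies too; both reaction energies are differences between the reactant and the product, each at its lowest located minimum, product side less reactant side; throughout this class one molecule becomes another. The electronic reaction energy of this step, -63.4 kcal/mol, becomes -60.4 kcal/mol with zero-point energy: the correction amounts to +3.0 kcal/mol. Every vibration keeps some energy even at absolute zero, its zero-point energy, and the correction is the change of that energy; as many molecules leave as entered, and what changes is how stiff the vibrations are. Over 17,607 computed steps of every class in which one molecule becomes another (up to 26 non-hydrogen atoms), the median correction is 0.0 kcal/mol, four in five from -0.9 kcal/mol to +1.9 kcal/mol; without a class to go by, the rule by the count of molecules gives the estimate: the electronic reaction energy itself, with a margin of 1.9 kcal/mol. Taken by itself, this class has 77 counted steps with a median correction of +3.0 kcal/mol, and +2.7 kcal/mol to +3.3 kcal/mol holds four in five; this step's own correction lies inside that range. For a further step of the class: add 3.0 kcal/mol to its electronic reaction energy to obtain the one with zero-point energy; margin 0.3 kcal/mol, that range's farthest reach from its median, which covers at least four in five of the counted steps; what the margin covers is the correction's spread, not the error of a reaction energy. On this step the rule by the count of molecules adds nothing: -63.4 kcal/mol against -60.4 kcal/mol computed, 3.0 kcal/mol apart, outside the count's margin of 1.9 kcal/mol. With the class's median, -63.4 kcal/mol plus 3.0 kcal/mol, the estimate for this step, -60.4 kcal/mol, meets the computed value to the tenth; the nearer estimate is the class's. On the same geometries the more reliable ωB97M-V/def2-TZVP gives this step an electronic reaction energy of -70.5 kcal/mol.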